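Start with the groups around the reacting atoms. In the azide `C=C[N:6]=[N+:5]=[N-:9]` the nitrogen N6 carries a vinyl group, N5 is the central nitrogen with the formal positive charge, and N9 is the terminal nitrogen with the formal negative charge. In the enamine `[CH2:7]=[CH:3]N(C)C` the carbon C3 bears the dimethylamino group and C7 is the unsubstituted methylene end. N6-C7 forms and N9-C3 forms, which closes the five-membered ring of `C=C[N:6]1[CH2:7][C@@H:3](N(C)C)[N:9]=[N:5]1`; C7-C3 and N6-N5 each drop to a single bond. The amino group ends up on the carbon next to N9, the vinyl group stays on N6.

The forecaster reasoned that an amino-substituted alkene and an azide should pair well electronically, which would keep the climb low against that of a plain alkene. It reasoned further that the terminal nitrogen should be the electrophilic end of the azide, so that joining C7 to N6 would be the less suitable of the two orientations. The forecaster concluded that the barrier should sit somewhat above that of a well-paired addition. For the reaction energy the forecaster argued that trading pi bonds for two sigma bonds would release a good deal, and that the lost conjugation of both partners should take some of it back.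

A convention before any energy: unless something else is named, an energy here is an electronic energy at ωB97M-V/def2-TZVP on geometries from B3LYP-D3(BJ)/def2-SVP in the gas phase, and a barrier is counted from the separated molecules. For the saddle point the calculation finds a 23.7 kcal/mol barrier in electronic energy above the separated molecules at ωB97M-V/def2-TZVP//B3LYP-D3(BJ)/def2-SVP in the gas phase. On the height of that climb, the blind forecast of 19.0 kcal/mol for the barrier in electronic energy above the separated molecules at ωB97M-V/def2-TZVP//B3LYP-D3(BJ)/def2-SVP in the gas phase was 4.7 kcal/mol too low. The ring product comes out with a -30.5 kcal/mol reaction energy in electronic energy between the separate, relaxed molecules of the two sides at ωB97M-V/def2-TZVP//B3LYP-D3(BJ)/def2-SVP in the gas phase. The blind forecast of -35.0 kcal/mol for the reaction energy in electronic energy between the separate, relaxed molecules of the two sides at ωB97M-V/def2-TZVP//B3LYP-D3(BJ)/def2-SVP in the gas phase was 4.5 kcal/mol too low.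

The same saddle point can be quoted in other kinds of energy. Zero-point energy is the vibrational energy that a molecule keeps even in its ground vibrational state. Including it, going from electronic energy to electronic energy with zero-point energy at B3LYP-D3(BJ)/def2-SVP in the gas phase moves the barrier, counted from the separated molecules, by 1.0 kcal/mol, which counts as about the same. One kind further, going from electronic energy to enthalpy at B3LYP-D3(BJ)/def2-SVP in the gas phase moves the barrier, counted from the separated molecules, by 0.5 kcal/mol, which counts as about the same. Next in line, going from electronic energy to free energy (harmonic, 1 atm) at B3LYP-D3(BJ)/def2-SVP in the gas phase raises the barrier, counted from the separated molecules, by 13.0 kcal/mol.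

Now the other levels on the same structures: on the geometries optimised at B3LYP-D3(BJ)/def2-SVP, the saddle point's and those of the minima on both sides, the barrier in electronic energy above the separated molecules in the gas phase comes to 16.4 kcal/mol at B3LYP-D3(BJ)/def2-SVP, 22.2 kcal/mol at M06-2X/6-311+G(d,p), 21.4 kcal/mol at ωB97X-D/def2-SVP, 25.2 kcal/mol at ωB97X-D/def2-TZVP and 23.7 kcal/mol at ωB97M-V/def2-TZVP. Against the geometry's own level, going from B3LYP-D3(BJ)/def2-SVP to ωB97X-D/def2-TZVP//B3LYP-D3(BJ)/def2-SVP, in electronic energy in the gas phase, raises the barrier, counted from the separated molecules, by 8.7 kcal/mol.

With the low modes treated and the standard state changed, the step has a 35.6 kcal/mol barrier in free energy (low modes after Grimme, 1 M) above the separated molecules at ωB97M-V/def2-TZVP//B3LYP-D3(BJ)/def2-SVP in the gas phase.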